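Structures first, nothing else yet. `CC(=O)OC[C:6]#[N+:3][N-:4]/[C:2](C)=[N:9]/c1ccccc1>>CC(=O)OC[c:6]1[n:3][n:4][c:2](C)[n:9]1-c1ccccc1` I read the left side atom by atom. C6 carries a methylene group, and that methylene carries the acetate ester through its oxygen. C6 is triply bonded to N3, and N3 bears the formal plus charge. N4 sits next to N3 and bears the formal minus charge. N4 is joined to C2. C2 carries a methyl group and a double bond to N9. N9 carries the phenyl ring. So the chain C6, N3, N4, C2, N9 is open, and its two ends are C6 and N9.

As drawn, from left to right, this step is a ring closure of an N-imidoyl nitrile imine to a 4H-1,2,4-triazole.

Now the right side. The product has a five-membered ring with three nitrogens and two carbons. C6-N9 closes that ring, and it is the one new bond. Nothing is drawn as breaking. C6 keeps its methylene group, C2 keeps its methyl group, and N9 keeps its phenyl ring. C6-N3 is drawn triple on the left and C2-N9 is drawn double there. N4-C2 is drawn single on the left. All three are ring bonds on the right. That settles the drawing.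

I fix the conventions now. The level is B3LYP-D3(BJ)/def2-SVP in the gas phase, the energies are given in electronic energy and a barrier is counted from the minimum at the reactant end of the path, unless something else is named. Bond orders are Wiberg bond orders in the IAO basis. Along the path the bonds change in one stage.

Where does the transition state lie? The transition state comes at 12% of the stretch of the path in which the bonds change.

How high is the barrier? The calculation finds a 3.4 kcal/mol barrier at B3LYP-D3(BJ)/def2-SVP in the gas phase, in electronic energy, above the minimum at the reactant end of the path. Right beside it stands a 2.3 kcal/mol barrier at ωB97M-V/def2-TZVP//B3LYP-D3(BJ)/def2-SVP in the gas phase, in electronic energy, above the minimum at the reactant end of the path.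

Now the path itself, and I look at the atoms C6 and N9. 12% of the way along the stretch of the path in which the bonds change, the electronic energy at B3LYP-D3(BJ)/def2-SVP in the gas phase lies 3.4 kcal/mol above the minimum at the reactant end of the path; C6-N9 measures 2.50 Å (bond order 0.17).

How far has C6-N9 changed at the transition state? At the transition state the forming bond stands at 10% of its change in bond order; under 40% counts as early and over 60% as late, so it is early; the per cent of the stretch measures something else, the place on the way.

Where on the stretch is C6-N9 half changed? C6-N9 is half changed at 54% of the stretch of the path in which the bonds change.

I go on along the path and look at C6-N9 once more. 96% of the way along the stretch of the path in which the bonds change, the electronic energy at B3LYP-D3(BJ)/def2-SVP in the gas phase lies 35.1 kcal/mol below the minimum at the reactant end of the path; C6-N9 measures 1.48 Å (bond order 1.11).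

At 96% of that stretch the path is not yet at its end: the energy there lies 20.6 kcal/mol above the minimum at the product end of the path. The calculation gives a -55.7 kcal/mol reaction energy at B3LYP-D3(BJ)/def2-SVP in the gas phase, in electronic energy, between the minima at the two ends of the path. With the geometries unchanged, a better level, ωB97M-V/def2-TZVP, gives this step a reaction energy of -64.7 kcal/mol.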